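`C[C@:9](c1ccccc1)([CH3:3])[O:1][CH:2]=[O:8]`

The bonds to be made and broken, H3-O8, H3-C3 and C9-O1, are those of the reaction `C[C@:9](c1ccccc1)([CH3:3])[O:1][CH:2]=[O:8]>>C[C:9](c1ccccc1)=[CH2:3].[O:1]=[CH:2][OH:8]`. As drawn, from left to right, this step is an ester pyrolysis (syn elimination of an acid from a carboxylic or carbonic ester). On the left stands a single molecule, the formate ester `C[C:9]([CH3:3])([O:1][CH:2]=[O:8])c1ccccc1`. In it the oxygen O1 links C9 to the formyl carbon C2, and C2 carries the doubly bonded oxygen O8 and one hydrogen. C9 bears four groups: O1, a phenyl ring, a methyl group with no label, and the methyl group C3, one of whose hydrogens is H3. On the right stand two molecules, the alkene `[CH2:3]=[C:9](C)c1ccccc1` and formic acid `[O:1]=[CH:2][OH:8]`. H3-O8 forms, and O8, the carbonyl oxygen of the ester, becomes the hydroxyl oxygen of the acid. H3-C3 breaks, and C3 ends as a methylene end. C9-O1 breaks, which parts the ester oxygen from the carbon that bore it. C3-C9 rises to a double bond, and in the alkene C9 carries the phenyl ring and the unlabelled methyl group. On the acid side, O1-C2 rises to a double bond and C2-O8 drops to a single bond. The reacting atoms H3, C3, C9, O1, C2 and O8 form a ring of six atoms at the transition state. The energies are electronic, in the gas phase; the geometries come from B3LYP-D3(BJ)/def2-SVP and stay the same at both levels; by reaction energy is meant the difference between the separate, relaxed molecules of the two sides. From B3LYP-D3(BJ)/def2-SVP to ωB97M-V/def2-TZVP this step's reaction energy goes from 17.9 kcal/mol to 16.7 kcal/mol: a shift of -1.2 kcal/mol. For this class (220 counted steps), the same change of level shifts the reaction energy by -2.0 kcal/mol in the median, by -3.3 kcal/mol to -0.9 kcal/mol in eight of ten; this step is among those counted and lies inside that span. For a further step of this class, its reaction energy at B3LYP-D3(BJ)/def2-SVP less 2.0 kcal/mol stands for the one at ωB97M-V/def2-TZVP; 1.3 kcal/mol is the margin (how far that span reaches from its median); it is the shift's spread that the margin measures: how near either level comes to the true value is another matter. For this step the rule yields 17.9 kcal/mol less 2.0 kcal/mol, that is 15.9 kcal/mol, against 16.7 kcal/mol at ωB97M-V/def2-TZVP, 0.8 kcal/mol away, inside the margin.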